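Groups at the reacting atoms, straight off the drawing: `C[C:6](Cl)=[C:9]=O.COC(C)=[C:8]=[O:1]>>CO/C(C)=[C:8]1\[C@:6](C)(Cl)[C:9](=O)[O:1]1`. The step drawn here, read from left to right, is a [2+2] cycloaddition of two ketenes to a 4-alkylidene beta-lactone (the diketene type).

Start with the chlorine-bearing ketene, `C[C:6](Cl)=[C:9]=O`. C6 carries a methyl group and a chlorine, and a double bond joins it to C9. C9 carries no group of its own: its second double bond goes to an oxygen with no label, and that oxygen takes part in none of the bond changes.

Now the methoxy-bearing ketene, `COC(C)=[C:8]=[O:1]`. Its end carbon has no label and carries a methyl group and a methoxy group. A double bond joins that carbon to C8, and C8 has a second double bond, to O1. So each partner is a chain of three atoms, carbon, carbon, oxygen, held by two double bonds, and the two chains differ in the groups on the end carbon.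

The partners do not use the same kind of double bond. The chlorine-bearing ketene reacts at its carbon-carbon double bond, C6 and C9. The methoxy-bearing ketene reacts at its carbon-oxygen double bond, C8 and O1.

Two bonds form. C6-C8 is a new bond between carbons of the two partners, and C9-O1 is a new bond from the carbon of one partner to the oxygen of the other. C6-C9 drops to a single bond, and C8-O1 drops to a single bond.

The product has a four-membered ring of C6, C8, O1 and C9. C6 now bears the methyl group, the chlorine and single bonds to both ring neighbours. Outside the ring, a double bond joins C8 to the carbon with the methoxy and methyl groups. C9 bears its carbonyl oxygen and O1.

Both barriers count from the separated molecules, at B3LYP-D3(BJ)/def2-SVP, with geometries and harmonic frequencies of that level, as ideal gases at 298.15 K and 1 atm each; in this class two molecules meet at the saddle point. A Gibbs free energy of activation adds to the electronic barrier the changes in zero-point energy, thermal enthalpy and, times minus the temperature, entropy. A correction of +13.7 kcal/mol leads from 11.0 kcal/mol in electronic energy to 24.7 kcal/mol in free energy. The entropy term alone comes to +13.6 kcal/mol: at the saddle point two molecules move as one unit, and free motion has turned into vibration. In the 272 reactions counted for this class the median correction is +14.0 kcal/mol, four in five from +13.1 kcal/mol to +14.9 kcal/mol; here it lies inside that range. A margin of 0.9 kcal/mol around the electronic barrier plus 14.0 kcal/mol took in at least four in five of these reactions: keep it for a further reaction. For this reaction the sum is 25.0 kcal/mol, the computed barrier 24.7 kcal/mol: a gap of 0.3 kcal/mol, inside the margin.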